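In this step, does the bond to oxygen go first, or does the new bond to sulfur come first? Here is the reaction as drawn, with its reacting atoms labelled: `CC[S@@:5](=O)[O:1][CH2:3][C:9](Cl)=[CH2:6]>>CC[S:5](=O)([CH2:6][C:9](Cl)=[CH2:3])=[O:1]`. As drawn, from left to right, this step is a [2,3] rearrangement of an allyl sulfinate to an allyl sulfone.

Start on the left. S5 carries an ethyl group, a doubly bonded oxygen and O1. O1 links sulfur to the chain through C3. C3 is joined to C9, which bears the chlorine, and C9 is doubly bonded to the terminal methylene, C6. Now look to the right. Sulfur is bound directly to C6, and O1 is a second doubly bonded oxygen on S5.

Which bonds have to change? C6-S5 forms and C3-O1 breaks. The drawing also asks for more: C6-C9 drops to a single bond, C9-C3 rises to a double bond, and O1-S5 rises to a double bond. Sulfur thus ends up attached at the far end of the chain from the carbon that O1 leaves.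

Now go to the transition state, where the reacting atoms form a ring of five atoms: S5, O1, C3, C9 and C6. How long are the two key bonds? The breaking bond starts from C3-O1 at 1.42 Å at the reactant end of the path. The saddle point shows lengths of 2.51 Å for C6-S5 and 2.02 Å for C3-O1 at the transition state. For comparison, the finished bond has C6-S5 at 1.84 Å at the product end of the path.

How far has each bond come? The charges are IAO charges and the bond orders are of Wiberg's kind, in the IAO basis, at B3LYP-D3(BJ)/def2-SVP. The saddle point has a C3-O1 bond order of 0.39 at the transition state and a C6-S5 bond order of 0.24. C3-O1 has made 60% of its change in bond order, and C6-S5 has made 32% of its change in bond order. So what about our opening question? As for the sequence, along the path C6-S5 lags behind C3-O1.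

Where does charge collect as C3-O1 stretches? Look at O1 and S5. We start with -0.57 e on O1 at the reactant end of the path and 1.22 e on S5. The next pair is -0.74 e on O1 at the transition state and 1.43 e on S5.

Where between reactant and product does this point lie? The saddle point is central, and on average the two forming and breaking bonds stand at 46% of their change in bond order at the transition state. Does anything stand between the two ends of the path? The path has a single stage.

How high is the climb? Unless something else is named, barriers are counted from the minimum at the reactant end of the path and given in electronic energy, in the gas phase, at B3LYP-D3(BJ)/def2-TZVP//B3LYP-D3(BJ)/def2-SVP. The calculation gives a 29.3 kcal/mol barrier above the minimum at the reactant end of the path, in electronic energy at B3LYP-D3(BJ)/def2-TZVP//B3LYP-D3(BJ)/def2-SVP in the gas phase. And where does the step end? It ends with a reaction energy that comes to -10.2 kcal/mol between the minima at the two ends of the path, in electronic energy at B3LYP-D3(BJ)/def2-TZVP//B3LYP-D3(BJ)/def2-SVP in the gas phase.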